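Which bonds have to be made and broken when the ester loses acetic acid in `CC(=O)[C@H:6]([O:1][C:8](C)=[O:4])[CH2:3]c1ccccc1>>C[C:8]([OH:4])=[O:1].CC(=O)/[CH:6]=[CH:3]\c1ccccc1`?

As drawn, from left to right, this step is an ester pyrolysis (syn elimination of an acid from a carboxylic or carbonic ester).

One bond has to be made, H3-O4, and two have to be broken, H3-C3 and C6-O1. Three other bonds change their order: C3-C6 rises to a double bond, O1-C8 rises to a double bond, and C8-O4 drops to a single bond.

The reactant is the acetate ester of a keto alcohol, built on a chain of four carbons with a phenyl ring at one end. C6 carries O1, one hydrogen, C3 and an acetyl group, and it is the stereocentre of the molecule as drawn. C3 is a methylene carbon; it carries H3, a second hydrogen, C6 and the phenyl ring. O1 is the single-bonded oxygen of the ester and joins C6 to C8. C8 is the carbonyl carbon of the acetate and carries O1, a methyl group and O4, the carbonyl oxygen. The acetyl group on C6 and the phenyl ring on C3 hold no labelled atom, and none of their bonds stands among those that change. At the saddle point the reacting atoms H3, C3, C6, O1, C8 and O4 form a ring of six atoms.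

Two molecules leave the step. In acetic acid, `C[C:8](=[O:1])[OH:4]`, O4 now bears the former H3 and O1 is the carbonyl oxygen on C8. In the enone `CC(=O)/[CH:6]=[CH:3]\c1ccccc1`, the new double bond joins C3 and C6, each of which now bears one hydrogen, and the acetyl group and the phenyl ring stand on the same side of that bond as drawn.

Gas phase, electronic energies, barriers from the reactant at its lowest located minimum; the geometries come from B3LYP-D3(BJ)/def2-SVP.

This step's barrier is 49.3 kcal/mol at B3LYP-D3(BJ)/def2-SVP and 49.5 kcal/mol at B3LYP-D3(BJ)/def2-TZVP: it moves by +0.2 kcal/mol.

The class's own record, 151 steps computed alike: a median move of -1.1 kcal/mol, eight of ten from -1.7 kcal/mol to 0.0 kcal/mol: this step lies over the upper end of that span.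

In eight of ten or more of these steps the class's median, added to the barrier at B3LYP-D3(BJ)/def2-SVP, gave the barrier at B3LYP-D3(BJ)/def2-TZVP to within 1.1 kcal/mol: on a next step of the class computed alike allow for that much.

For this step the sum did not come within the allowance: 48.2 kcal/mol, 1.3 kcal/mol from its barrier at B3LYP-D3(BJ)/def2-TZVP; without the median added the miss is 0.2 kcal/mol; this step is one of the 151 steps counted.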